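I look at the drawn structures first. `c1c(n(-c2ccccc2)nc(c1)/[CH:7]=[CH:9]/C(c1ccccc1)=O)=O.[CH:4]1C[CH:3]=[CH:8][CH:2]=1>>n1(-c2ccccc2)nc([C@@H:7]2[C@H:9]([C@H:4]3C[C@@H:3]2[CH:8]=[CH:2]3)C(=O)c2ccccc2)ccc1=O`

I read the left side. C9 carries a benzoyl group. C7 carries a six-membered ring with two adjacent nitrogens. The cyclopentadiene has double bonds C3-C8 and C2-C4, joined through C8-C2. Now the right side. Two bonds form, C7-C3 and C9-C4. C9-C7 turns into a single bond. C3-C8 and C2-C4 drop to single bonds. C8-C2 rises to a double bond.

In kind, the step is a Diels-Alder reaction.

Before any number, I set down a blind forecast. The forecaster was given the drawings, the changing bonds, the method and what was asked, and no number. The forecaster reasoned that the ketone was the stronger acceptor. It reasoned that this would make C7 the more electrophilic end. The forecaster expected C3 to bond to C7 ahead of C4 bonding to C9. It expected negative charge to spread onto the benzoyl oxygen. The forecaster thought the pyridazinone would favour the opposite polarisation. It judged that this would moderate the asynchronicity and leave its direction unchanged.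

On the barrier, the forecaster thought cyclopentadiene was a very reactive diene. It expected the two acceptors on the alkene to favour an easy step. It reasoned that stacking with the aromatic rings would stabilise the bound partners in the gas phase. It expected part of that stabilisation to be lost at the compact transition state. It also expected a cost from an alkene substituted at both carbons. The forecaster assumed that conjugation with both flanking groups would be partly given up.

Now the calculation. OrbMol v2 (a neural network potential) provided both energies and geometries. The potential imitates ωB97M-V with def2-TZVPD. Geometries and energies both carry a correction from a small network trained on similar steps at the potential's target DFT level. The zero is the partners' complex, with gas-phase electronic energy.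

I take the energies now. For the step as a whole I note an energy of reaction of -22.9 kcal/mol from the first minimum to the last. The climb to the saddle point shows a barrier that comes to 17.3 kcal/mol. The blind forecast of 16.0 kcal/mol for the barrier turned out 1.3 kcal/mol too low. The barrier starts from a single conformer and arrangement of the partners, and a lower one is not ruled out.

Next I go to the geometry. Bond orders (Wiberg) and charges stem from GFN2-xTB. I begin with the alkene, where the saddle point has a C9-C7 bond order of 1.42 in the transition state. The diene part shows a C3-C8 bond order of 1.46 and a C2-C4 bond order of 1.46, beside a C8-C2 bond order of 1.40. The new bonds carry a C7-C3 bond order of 0.31 and a C9-C4 bond order of 0.30.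

I need lengths to compare. The product has C7-C3 of length 1.57 Å in the path's last minimum and C9-C4 at 1.57 Å at the path's end. I return to the saddle point and take one new bond at a time. The computed structure has a C7-C3 separation of 2.21 Å in the transition state. The guess of 2.13 Å for C7-C3 ended up 0.08 Å too short. The other new bond comes out as C9-C4 at 2.22 Å in the transition state. The guess of 2.45 Å for C9-C4 ended up 0.23 Å too long. The carbonyl group on the alkene lies away from the diene (exo), and the other approach is not told here.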